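In `O=C1CC[N+:2](=[CH2:1])[N-:5]1.COC(=O)C[C:7]#[CH:4]>>COC(=O)C[C:7]1=[CH:4][CH2:1][N:2]2CCC(=O)[N:5]21`, the bonds to be made are C1-C4 and N5-C7; none is broken outright, while C1-N2 drops to a single bond and C4-C7 drops to a double bond. One reactant carries C1 as a methylene end, doubly bonded to the positively charged N2, and N2 is a ring atom directly joined to N5, which bears the negative charge. This starting ring has five atoms: the two nitrogens, two methylene groups and a carbonyl carbon. The carbonyl group stands next to N5, and a ring methylene group stands next to N2. The other reactant is a terminal alkyne: C4 bears hydrogen, and C7 bears a methylene group that links it to the methyl ester group. The new ring of the product has five atoms. It holds C1, C4 and C7 along with N2 and N5, which now carry no formal charge; C1 is a methylene group lying between N2 and C4, and C4 keeps its hydrogen on the new double bond. For this reaction's class there is a card (the numbers of one class's reactions, counted together), made from 42 reactions that we computed ourselves; as drawn, each is a 1,3-dipolar cycloaddition of an azomethine imine to an alkyne; they all pair an azomethine imine with a terminal alkyne; of each the card counts the path that bonds the substituted carbon of the alkyne to the nitrogen end of the dipole. Electronic energies throughout, at ωB97M-V/def2-TZVP//B3LYP-D3(BJ)/def2-SVP in the gas phase; barriers are measured from the separated molecules. Half of the card's barriers lie under 9.9 kcal/mol, half over it; the middle eight tenths reach from 4.4 kcal/mol to 13.3 kcal/mol. The card's test on itself: each member is left out in turn and given the median of the others; the mean absolute error is 2.7 kcal/mol, and 43% of the estimates lie within two kcal/mol. For this reaction, left out of the count, the card says 10.0 kcal/mol. 3.1 kcal/mol is the barrier from this reaction's own calculation. This reaction's barrier falls under the lower end of the span of eight of ten of the card's barriers. The estimate missed by 6.9 kcal/mol, too high; that is larger than the card's mean error of 2.7 kcal/mol. At the saddle point, C1-C4 measures 2.05 Å to 2.28 Å in eight of ten of the card's reactions, 2.15 Å by the card's estimate and 2.11 Å in the calculation; N5-C7 measures 2.39 Å to 2.62 Å in eight of ten of the card's reactions, 2.50 Å by the card's estimate and 2.39 Å in the calculation.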